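`C[N:2]=[N+:6]=[N-:5].C[C:7](C)=[CH2:1]`

Let us put two molecules on the board and change one thing only: the group on N2 is methyl in `CN=[N+]=[N-]` and pentafluorophenyl in `[N-]=[N+]=Nc1c(F)c(F)c(F)c(F)c1F`. The partner in both reactions is `C=C(C)C`. We write out the methyl member with its labels, `C[N:2]=[N+:6]=[N-:5].C[C:7](C)=[CH2:1]>>C[N:2]1[N:6]=[N:5][C:7](C)(C)[CH2:1]1`, and the pentafluorophenyl member carries the same labels on the reacting atoms.

Now we read the board. N2-C1 forms at the methylene end of the alkene, N5-C7 forms at the carbon that bears the two methyl groups, and C1-C7 and N2-N6 each drop to a single bond. The five reacting atoms close a ring. The group we changed stands directly on N2, an atom that gains a bond, while N5 lies at the other end of the three-nitrogen chain, with N6 between them.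

That leaves us some questions. What does the swap do to the barrier? What becomes of N2-C1, the new bond at the atom we touched, and what becomes of N5-C7 at the other end? Where does the step end?

We start with the energies. What follows is electronic energy at ωB97M-V/def2-TZVP on geometries from B3LYP-D3(BJ)/def2-SVP in the gas phase wherever nothing else is named, with each barrier counted from the separated molecules. In the calculation, from the methyl member to the pentafluorophenyl member the barrier in electronic energy above the separated molecules at ωB97M-V/def2-TZVP//B3LYP-D3(BJ)/def2-SVP in the gas phase goes down by 2.7 kcal/mol, from 21.9 kcal/mol to 19.2 kcal/mol.

Next we turn to the two transition states, and we need one convention for that: by bond order is meant the Wiberg bond order in the IAO basis, at B3LYP-D3(BJ)/def2-SVP. We ask about N2-C1, the bond on the atom that carries the group, and then about N5-C7. How far has each bond come in each member? Here the calculation finds that the two members are about the same in the mean share of their change in bond order that the two forming bonds have made, the share of its change in bond order that N2-C1 has made and the share of its change in bond order that N5-C7 has made, all at the transition state. As for the place of the saddle point along the path, the transition state is early in both members.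

How evenly do the two new bonds change within each member? Setting the pair side by side, the synchronicity at the transition state of the pentafluorophenyl member, 0.93, is smaller than that at the transition state of the methyl member, 0.99.

Then we go to the end of the step, where the ring is closed in both products, and there the reaction energy in electronic energy between the separate, relaxed molecules of the two sides at ωB97M-V/def2-TZVP//B3LYP-D3(BJ)/def2-SVP in the gas phase for the methyl member, -32.4 kcal/mol, and that for the pentafluorophenyl member, -31.6 kcal/mol, are about the same.

We finish with the same two transition states, taken once more on the geometries themselves: the barrier in electronic energy above the separated molecules at B3LYP-D3(BJ)/def2-SVP in the gas phase for the methyl member, 15.7 kcal/mol, is higher than that for the pentafluorophenyl member, 12.8 kcal/mol.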